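`C=CCN1C(=O)[CH:1]=[CH:4]C1=O.C[C:12](=[O:11])[O:8][OH:7]`
`O=C1C=CC(=O)N1C[CH:2]=[CH2:3].C[C:12](=[O:11])[O:8][OH:7]`

The substrate `C=CCN1C(=O)C=CC1=O` carries two carbon-carbon double bonds. One lies in the five-membered imide ring, where C1 and C4 are each joined to a carbonyl carbon. The other belongs to the allyl group on the ring nitrogen: C3 is a methylene end, and one methylene lies between C2 and the nitrogen. The oxidant `C[C:12](=[O:11])[O:8][OH:7]` holds the peroxide link O7-O8, with H7 on O7 and the carbonyl oxygen O11 on C12.

Two oxidations are open to this pair. Path 1 is drawn as `O=C1C=CC(=O)N1C[CH:2]=[CH2:3].C[C:12](=[O:11])[O:8][OH:7]>>O=C1C=CC(=O)N1C[C@@H:2]1[CH2:3][O:7]1.C[C:12]([OH:11])=[O:8]`. There C3-O7 and C2-O7 form, and C3-C2 drops to a single bond. Path 2 is drawn as `C=CCN1C(=O)[CH:1]=[CH:4]C1=O.C[C:12](=[O:11])[O:8][OH:7]>>C=CCN1C(=O)[C@H:1]2[C@@H:4](C1=O)[O:7]2.C[C:12]([OH:11])=[O:8]`. There C1-O7 and C4-O7 form, and C1-C4 drops to a single bond. On the oxidant the drawn changes are alike for both paths: O7-O8 and O7-H7 break, H7-O11 forms, O8-C12 rises to a double bond and C12-O11 drops to a single bond. Each path gives `CC(=O)O` as its second product. The ring double bond survives on path 1 and the allyl double bond on path 2.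

The forecaster reasoned that the oxygen would be delivered as an electrophile and that the barrier would depend on the nucleophilicity of the double bond. The forecaster expected that the allyl double bond would act as an ordinary olefin. The forecaster expected that two carbonyl groups would drain the ring double bond and make it a poor donor. The forecaster expected that path 1 would have the lower barrier and guessed the size of the gap between the two.

Unless something else is named, an energy here is an electronic energy at ωB97M-V/def2-TZVP on geometries from B3LYP-D3(BJ)/def2-SVP in the gas phase and a barrier is counted from the separated molecules. The blind forecast that path 1 would have the lower barrier holds: the barrier in electronic energy above the separated molecules at ωB97M-V/def2-TZVP//B3LYP-D3(BJ)/def2-SVP in the gas phase on path 2, 28.5 kcal/mol, is higher than that on path 1, 24.7 kcal/mol. On the size of the separation, the blind forecast of 6.0 kcal/mol for the gap by which path 1 would lie below the other, both barriers taken in electronic energy above the separated molecules at ωB97M-V/def2-TZVP//B3LYP-D3(BJ)/def2-SVP in the gas phase, came out 2.2 kcal/mol too large. Path 1 is favoured over path 2, of the paths computed, and the barrier in electronic energy above the separated molecules at ωB97M-V/def2-TZVP//B3LYP-D3(BJ)/def2-SVP in the gas phase of path 1 lies 3.8 kcal/mol below that of path 2.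

The two transition states can now be followed bond by bond. By bond order is meant the Wiberg bond order in the IAO basis, by charge the IAO charge, at B3LYP-D3(BJ)/def2-SVP. On path 1 O7 meets C3 and C2: C3-O7 has covered 38% of the way to its product bond order at the transition state of path 1, and C2-O7 has covered 33% of the way to its product bond order. At the transition state of path 1, C3-O7 and C2-O7 are about equally far along. Path 2 has its own pair of new carbon-oxygen bonds: C1-O7 has covered 40% of the way to its product bond order at the transition state of path 2, and C4-O7 has covered 40% of the way to its product bond order. C1-O7 and C4-O7 are about equally far along at the transition state of path 2.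

The transfer of H7 is the next question. For the bond that H7 enters, the share of its change in bond order that H7-O11 has made at the transition state of path 2, 24%, is larger than that at the transition state of path 1, 17%. For the bond that H7 leaves, the share of its change in bond order that O7-H7 has made at the transition state of path 2, 22%, is larger than that at the transition state of path 1, 15%. Within each path, at the transition state of path 1, H7-O11 and O7-H7 are about equally far along, and at the transition state of path 2, H7-O11 and O7-H7 are about equally far along. Set beside the carbon-oxygen bonds, at the transition state of path 1, C3-O7 is further along than H7-O11, and at the transition state of path 2, C1-O7 is further along than H7-O11. Turning to the peroxide link, at the transition state of path 1, O7-O8 is further along than O7-H7, and at the transition state of path 2, O7-O8 is further along than O7-H7. The two paths are about the same in the share of its change in bond order that O7-O8 has made, the charge on O7, the charge on H7, the charge on O8 and the charge on O11, all at the transition state. The transition state is early in both paths.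

The charges on the attacked carbons remain to be read. The pair on path 1 carries -0.17 e on C3 at the transition state of path 1 and -0.04 e on C2. The pair on path 2 carries -0.07 e on C1 at the transition state of path 2 and -0.08 e on C4.

Beyond the transition states lie the products, and the reaction energy in electronic energy between the separate, relaxed molecules of the two sides at ωB97M-V/def2-TZVP//B3LYP-D3(BJ)/def2-SVP in the gas phase on path 1, -49.9 kcal/mol, is lower than that on path 2, -44.2 kcal/mol. A second pair of barriers stands beside the first: the barrier in electronic energy above the separated molecules at B3LYP-D3(BJ)/def2-SVP in the gas phase on path 2, 15.8 kcal/mol, is higher than that on path 1, 12.3 kcal/mol.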